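What can be read off the drawings before any energy is named? The vinyl member is `C=C/[CH:8]=[N+:3](\C)[CH2-:6].C/[CH:5]=[CH:9]/CC#N>>C=C[C@H:8]1[N:3](C)[CH2:6][C@@H:9](CC#N)[C@@H:5]1C`. The methyl member is `C/[N+:3]([CH2-:6])=[CH:8]\C.C/[CH:5]=[CH:9]/CC#N>>C[N:3]1[CH2:6][C@@H:9](CC#N)[C@H:5](C)[C@H:8]1C`. Both share the alkene, with a methyl group on C5 and a cyanomethyl group on C9. In the dipole, N3 carries a methyl group and stands between C6, a methylene end, and C8. The two members differ only in the group on C8, vinyl in one and methyl in the other. C8 is itself a reacting atom: C8-C5 forms, C6-C9 forms, and a ring of five atoms closes.

What can that one group do to the barrier? The forecaster reasoned that a vinyl group would conjugate with the dipole and stabilise it in its ground state. It expected part of that stabilisation to be given up, since C8 should turn pyramidal as C8-C5 forms. The forecaster thought that a methyl group would push the energy of the dipole up slightly and give up nothing on the way to the transition state. The forecaster concluded that the vinyl member should have the higher barrier, and it judged how wide the gap would be.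

Unless something else is named, barriers are counted from the separated molecules and given in electronic energy, in the gas phase, at ωB97M-V/def2-TZVP//B3LYP-D3(BJ)/def2-SVP. The blind forecast that the methyl member would have the lower barrier holds: the barrier in electronic energy above the separated molecules at ωB97M-V/def2-TZVP//B3LYP-D3(BJ)/def2-SVP in the gas phase for the vinyl member, -1.1 kcal/mol, is higher than that for the methyl member, -3.9 kcal/mol. On the width of the gap, the blind forecast of 1.5 kcal/mol for the gap by which the methyl member would lie below the other, both barriers taken in electronic energy above the separated molecules at ωB97M-V/def2-TZVP//B3LYP-D3(BJ)/def2-SVP in the gas phase, came out 1.3 kcal/mol too small, which counts as a hit. In the calculation, the barrier in electronic energy above the separated molecules at ωB97M-V/def2-TZVP//B3LYP-D3(BJ)/def2-SVP in the gas phase of the methyl member lies 2.8 kcal/mol below that of the vinyl member. Is there a second energy to set beside this one? The barrier in electronic energy above the separated molecules at B3LYP-D3(BJ)/def2-SVP in the gas phase for the methyl member, -7.4 kcal/mol, is lower than that for the vinyl member, -3.9 kcal/mol.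

A barrier alone leaves open what happens at the transition state. The bonds have to be taken one at a time. Bond orders are Wiberg bond orders in the IAO basis, at B3LYP-D3(BJ)/def2-SVP.

The varied group stands on C8. The bond to ask about next is C8-C5. How long is it in each member? C8-C5 at the transition state of the vinyl member, 2.49 Å, and that bond at the transition state of the methyl member, 2.49 Å, are about the same. Then comes C6-C9, at the methylene end of the dipole. What does the optimised structure have there? C6-C9 at the transition state of the methyl member, 2.52 Å, is longer than that bond at the transition state of the vinyl member, 2.34 Å.

How do the two distances compare inside each member? C6-C9 at the transition state of the vinyl member, 2.34 Å, is shorter than C8-C5, 2.49 Å. C8-C5 at the transition state of the methyl member, 2.49 Å, and C6-C9, 2.52 Å, are about the same, and C6-C9 and C8-C5 are about equally far along at the transition state of the methyl member.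

Distances are one measure, and the evenness of the change is another. How evenly do the two bonds develop? The synchronicity at the transition state of the methyl member, 0.99, is larger than that at the transition state of the vinyl member, 0.88. How far have they come? The mean share of their change in bond order that the two forming bonds have made at the transition state of the methyl member, 22%, is smaller than that at the transition state of the vinyl member, 28%, and the transition state is early in both members.

Where does the step end? The reaction energy in electronic energy between the separate, relaxed molecules of the two sides at ωB97M-V/def2-TZVP//B3LYP-D3(BJ)/def2-SVP in the gas phase for the methyl member, -79.5 kcal/mol, is lower than that for the vinyl member, -71.1 kcal/mol.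

Does a bond distance at the transition state go along with the barrier here?

In this pair the lower barrier in electronic energy above the separated molecules at ωB97M-V/def2-TZVP//B3LYP-D3(BJ)/def2-SVP in the gas phase goes with the longer C6-C9 distance at the transition state.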